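`FC(F)(F)[C:4]([CH:5]=[C:7]=[O:9])=[O:3].CC[CH:8]=[O:1]`

On the left, a trifluoromethyl group sits on the ketone carbon C4 of `FC(F)(F)[C:4]([CH:5]=[C:7]=[O:9])=[O:3]`, and that carbon is joined through C5, which bears one hydrogen, to the ketene carbon C7. An ethyl group and one hydrogen sit on the aldehyde carbon C8 of `CC[CH:8]=[O:1]`. On the right stands `CC[C@H:8]1[O:3][C:4](C(F)(F)F)=[CH:5][C:7](=[O:9])[O:1]1`. As drawn, from left to right, this step is a [4+2] cycloaddition of an alpha-oxoketene with a carbonyl compound to a 1,3-dioxin-4-one.

The oxoketene brings four ring atoms to the product: O3, C4, C5 and C7. The aldehyde brings two: C8 and O1. Two bonds are new on the product side: O3-C8 joins the ketone oxygen to the aldehyde carbon, and C7-O1 joins the ketene carbon to the aldehyde oxygen. These two bonds close a six-membered ring. No link between two atoms is gone; what is gone is double bonds. O3-C4 drops to a single bond, C8-O1 drops to a single bond, and C5-C7 drops to a single bond, while C4-C5 rises to a double bond. In the product, C8 carries the ring oxygens O1 and O3 beside its ethyl group and hydrogen, and it is drawn as one mirror form. C7 bears the carbonyl oxygen O9 and the ring oxygen O1.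

A reaction energy is the difference between the separate, relaxed molecules of the two sides; the energies are electronic, in the gas phase; one set of geometries, optimised at B3LYP-D3(BJ)/def2-SVP, serves both levels. For this step the calculation gives a reaction energy of -32.7 kcal/mol at B3LYP-D3(BJ)/def2-SVP and of -25.9 kcal/mol at B3LYP-D3(BJ)/def2-TZVP; that is a shift of +6.8 kcal/mol. Within the class, over 473 counted steps, shifts run from +6.4 kcal/mol to +9.2 kcal/mol in eight cases of ten, with a median of +7.6 kcal/mol; this step is among those counted and lies inside that span. On a further step of the class, the class's rule gives that step's reaction energy at B3LYP-D3(BJ)/def2-TZVP as the one at B3LYP-D3(BJ)/def2-SVP plus 7.6 kcal/mol; 1.6 kcal/mol is the margin (how far that span reaches from its median); the margin tells how well the one level can stand in for the other in this class, not how accurate either is. On this step: -32.7 kcal/mol plus 7.6 kcal/mol gives -25.1 kcal/mol; the value computed at B3LYP-D3(BJ)/def2-TZVP is -25.9 kcal/mol; the difference, 0.8 kcal/mol, is inside the margin. This step's reaction energy is better taken from ωB97M-V/def2-TZVP, which on the same geometries gives -32.0 kcal/mol.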